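Let us put ourselves in the forecaster's seat for this case. What could the forecaster see? Only the two drawn structures, the list of bonds that change, and the question asked. What was hidden? Every number of the calculation.

The reactant is `C=[C:5](/[C:9](O)=[N:3]/C)[CH3:1]` and the product is `C=[C:5]=[C:9](O)[N:3](C)[CH3:1]`. You can read the change straight off the drawings. In the reactant the methyl carbon C1 is bonded to C5, and C5 is bonded to C9, which bears a hydroxyl group and a double bond to N3. In the product C1 is bonded to N3. So C1-C5 breaks and C1-N3 forms. C9-C5 rises to a double bond, and C9-N3 drops to a single bond. Nothing is added and nothing is lost. How many atoms make up the reacting ring? Four: C1, C5, C9 and N3.

How did the forecaster go on from there? The forecaster pictured the methyl carbon bridging both its old and its new partner at once. It reasoned that a saturated carbon would do this poorly, so both partial bonds should be long. The forecaster expected the breaking bond to be stretched and the forming bond to be somewhat the shorter of the two. The forecaster thought the migration electronically disfavoured, and it expected the climb to be of the size it associated with forbidden alkyl shifts. The forecaster judged that the bridging arrangement would look symmetric, and it guessed a central transition state.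

Now the calculation. You need one convention for the geometry and its bonding: by bond order is meant the Wiberg bond order in the IAO basis, by charge the IAO charge, at B3LYP-D3(BJ)/def2-SVP on the data set's geometries. At the saddle point the calculation gives C1-N3 at 2.06 Å and C1-C5 at 2.31 Å at the transition state. The calculation also assigns a bond order of 0.43 for C1-N3 and a bond order of 0.45 for C1-C5. On how much of its change each has made: C1-N3 has made 43% of its change in bond order, and C1-C5 has made 57% of its change in bond order. For the pair as a whole, on average the two forming and breaking bonds stand at 50% of their change in bond order. What of the two bonds that stay in place? For them the calculation gives a bond order of 1.18 for C9-C5 and a bond order of 1.56 for C9-N3.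

How high is the saddle point? Here a second convention is needed: barriers are counted from the reactant as the data set optimised it on its own; unless something else is named they are given in electronic energy, in the gas phase, at B3LYP-D3/TZVP. The RGD1 data set gives the energies, at B3LYP-D3/TZVP; ours, on the set's geometries, are the bond orders and charges, at B3LYP-D3(BJ)/def2-SVP; the set assigned the saddle point to this reaction with a trained classifier, and it reports no path followed from it at a DFT level. The calculation gives a barrier of 97.2 kcal/mol in electronic energy at B3LYP-D3/TZVP in the gas phase (above the reactant as the data set optimised it on its own). Between the two sides it gives a reaction energy of 31.0 kcal/mol in electronic energy at B3LYP-D3/TZVP in the gas phase (between the molecules of the two sides, each as the data set optimised it on its own). For the way back you have a reverse barrier in electronic energy at B3LYP-D3/TZVP in the gas phase (above the product as the data set optimised it on its own) that comes to 66.2 kcal/mol.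

Now take the items one at a time. On the forming bond: the blind forecast of 2.05 Å for C1-N3 at the transition state was 0.01 Å too short, which counts as a hit. On the breaking bond: the forecast of 2.15 Å for C1-C5 was 0.16 Å too short. On the look of the transition state: the blind forecast that the transition state would be central holds: this is a central transition state. On the barrier: the blind forecast of 68.0 kcal/mol for the barrier in electronic energy at B3LYP-D3/TZVP in the gas phase (above the reactant as the data set optimised it on its own) was 29.2 kcal/mol too low.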